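Notes to self, one radical step. The forecaster could see the structures, the bonds that change, the level, the medium and what was being asked; it could see none of the calculated numbers.

The reaction as drawn: `C1C[C@H](N(C(c2sc(-c3cc[c:9]([cH:6][c:8]3C)OC)cc2)=O)C)CN1C(=O)N(C)[C@H]1CN(CC1)C.[CH3:3]>>CN1CC[C@@H](N(C)C(=O)N2CC[C@H](N(C(c3ccc(s3)C3[C:8](C)[C@H:6]([C:9](OC)=CC=3)[CH3:3])=O)C)C2)C1`.

The step is an attack of a small carbon radical on a ring carbon of a six-membered aromatic ring.

Reading the drawing: C6 is the ring carbon between C9, which bears the methoxy group, and C8, which bears a methyl group. The carbon meta to C6 and next to C8 carries the thiophene ring, and the amide and urea groups lie beyond that. C6-C3 is the bond that forms. In the product, C6 carries C3 and a hydrogen, and C8-C6 and C9-C6 are both drawn as single bonds.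

The forecaster reasoned that a strong new carbon-carbon bond would offset the cost to the aromatic ring. It pictured the unpaired electron spreading over C8, C9 and the ring carbon para to C6. The forecaster expected the methyl group on C8 and the methoxy oxygen on C9 each to give some stabilisation. The forecaster assumed that the remote amide and urea groups would hardly matter. It judged the methyl radical nearly neutral in polarity, so it expected little polar acceleration from the ring. The forecaster thought the penalty from the two flanking groups would be mild. Overall, the forecaster expected a barrier close to that for methyl addition to a plain benzene ring, slightly up from the flanking groups and slightly down from donor stabilisation. The forecaster reasoned that this radical addition would have an early transition state, so it expected a long forming C6-C3 bond.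

Convention for all the energies below: barriers start from the separate molecules, in gas-phase electronic energy.

Behind both geometries and energies stands a neural network potential named OrbMol v2.

For this addition to C6, the calculation finds a barrier of 9.7 kcal/mol. One starting conformer underlies the barrier.

The blind guess of 8.0 kcal/mol for the barrier lies 1.7 kcal/mol under the calculated value.

For the overall step, there is a reaction energy of -14.4 kcal/mol, between the separate, relaxed molecules of the two sides.

Now the geometry, picture by picture, with the two ring bonds at C6. The reactant has C8-C6 at 1.39 Å at the start of the path and a C9-C6 distance of 1.39 Å at the path's reactant end. The saddle point shows C8-C6 at 1.42 Å at the saddle point and a C9-C6 distance of 1.42 Å at the transition state. The optimised product has C8-C6 of length 1.51 Å in the path's last minimum and a C9-C6 distance of 1.50 Å at the end of the path.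

Last, the new bond itself. The product carries a C6-C3 separation of 1.55 Å at the path's end. The saddle point carries C6-C3 at 2.17 Å in the transition structure.

The guess of 2.29 Å for C6-C3 is 0.12 Å longer than the calculated value. The potential mimics ωB97M-V/def2-TZVPD. The energy of the separated reactants was raised by four tenths of a kcal/mol, a correction fitted to DFT on steps of this kind.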